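`CCOC(=O)/[CH:4]=[CH:1]/[CH2:3][N+:7](C)(C)[O-:6]`

The bonds to be made and broken are C4-O6, which forms, and C3-N7, which breaks, in the reaction `CCOC(=O)/[CH:4]=[CH:1]/[CH2:3][N+:7](C)(C)[O-:6]>>CCOC(=O)[C@H:4]([CH:1]=[CH2:3])[O:6][N:7](C)C`. As drawn, from left to right, this step is a [2,3]-Meisenheimer rearrangement of an allylic amine oxide. Each side of the arrow is one molecule, and the two molecules are isomers. The reactant carries two formal charges on adjacent atoms: N7 is a quaternary nitrogen with the formal plus charge, bound to C3, to O6 and to two methyl groups, and O6 bears the formal minus charge. C3 is a methylene carbon that joins N7 to C1. In the reactant, C4-C1 is the double bond, drawn trans, and C4 bears the ethyl ester group, which places that double bond in conjugation with the ester carbonyl. The product is an alkoxyamine with no formal charge on any atom; O6 is the link between N7 and C4. C4-C1 drops to a single bond, and C1-C3 rises to a double bond, a terminal vinyl group with C3 as its methylene end. C4, an alkene carbon in the reactant, is a saturated stereocentre in the product, drawn with one configuration. The new vinyl group and the ester carbonyl are separated by C4, and the two are out of conjugation as drawn. Throughout this class one molecule becomes another; geometries, harmonic frequencies and energies are all computed at B3LYP-D3(BJ)/def2-SVP in the gas phase; both reaction energies are taken between the reactant and the product, each at its lowest located minimum, the reactant side's energy being taken off the product side's; free energies are for ideal gases at 298.15 K, each species at 1 atm; the entropy term of a correction is minus that temperature times the change of entropy, so a loss of entropy gives it a plus sign. In electronic energy the reaction energy is -13.9 kcal/mol, in free energy -15.1 kcal/mol: this step's correction comes to -1.2 kcal/mol. The entropy term alone comes to -0.6 kcal/mol: as many molecules leave as entered, and what changes is mostly vibration; beside the entropy term stands -0.6 kcal/mol of zero-point energy and thermal enthalpy. Over all 17,607 computed steps in which one molecule becomes another, whatever their class, none larger than 26 non-hydrogen atoms, +0.1 kcal/mol is the median correction, and from -1.6 kcal/mol to +3.1 kcal/mol lie four in five; so the rule by the count of molecules reads, for a step of no known class: its electronic reaction energy unchanged, with 3.0 kcal/mol as the margin. For the 91 steps counted in this class alone the correction has a median of -1.8 kcal/mol and spans -2.5 kcal/mol to -1.0 kcal/mol in four cases of five; the step told here stands inside that range. The reaction energy in free energy of a further step of this class is estimated as its electronic reaction energy less 1.8 kcal/mol, the margin being 0.8 kcal/mol, that range's farthest reach from its median, which covers at least four in five of the counted steps; the two margins come from how far the corrections scatter; the error of the level itself is in neither. Here the rule by the count of molecules leaves -13.9 kcal/mol as it stands, and the calculation gives -15.1 kcal/mol: a gap of 1.2 kcal/mol, inside that rule's margin of 3.0 kcal/mol. The class's rule on this step: -13.9 kcal/mol less 1.8 kcal/mol gives -15.7 kcal/mol, which lies 0.6 kcal/mol from the computed -15.1 kcal/mol, inside the class's margin of 0.8 kcal/mol; the nearer estimate is the class's.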